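In the reaction as drawn, `c1ccc([C@H:8]([CH:1]=[CH2:7])[O:4][C:9]#[N:3])cc1>>c1ccc(/[CH:8]=[CH:1]/[CH2:7][N:3]=[C:9]=[O:4])cc1`, a phenyl ring sits on C8, the one stereocentre of the reactant, and that carbon also bears a hydrogen, the vinyl group made up of C1 and C7, and the oxygen O4. The step drawn here, read from left to right, is a [3,3]-sigmatropic rearrangement of an allylic cyanate or thiocyanate to an isocyanate or isothiocyanate.

The reacting atoms of the reactant lie along one open chain of six atoms. N3 is triply bonded to C9, C9 is singly bonded to O4, O4 is singly bonded to C8, C8 is singly bonded to C1, and C1 is doubly bonded to C7. C1 carries one hydrogen and C7, the open end of the vinyl group, carries two. The cyano group, C9 with N3, bears nothing beyond O4. The phenyl ring stays attached to C8 on both sides of the arrow, and no bond of that ring stands among those that change. N3 and C7, the two ends of the chain, are unbonded in the reactant.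

One bond forms and one breaks: N3-C7 forms, joining the nitrogen to the vinyl end, and O4-C8 breaks, releasing the oxygen from the benzylic carbon. Four further bonds change order: C9-O4 rises to a double bond, C8-C1 rises to a double bond, C1-C7 drops to a single bond, and N3-C9 drops from a triple to a double bond. At the saddle point the reacting atoms form a ring of six atoms: N3, C9, O4, C8, C1 and C7.

The product is an isocyanate: C7 is now a methylene group bearing N3, and the stereocentre is gone, with the phenyl ring and C7 drawn trans across C8-C1.

Counted from the reactant at its lowest located minimum: electronic energies, gas phase, geometries from B3LYP-D3(BJ)/def2-SVP throughout. Between B3LYP/def2-SVP and B3LYP-D3(BJ)/def2-SVP this step's barrier moves by -1.4 kcal/mol: from 10.6 kcal/mol to 9.2 kcal/mol. In its class, 165 steps computed alike, the same change comes to -1.8 kcal/mol in the median and to between -2.7 kcal/mol and -0.8 kcal/mol in eight of ten: this step lies inside that span. For a next step of this class computed alike: add the class's median to the barrier at B3LYP/def2-SVP and allow for 1.0 kcal/mol: so near the sum came to the barrier at B3LYP-D3(BJ)/def2-SVP in eight of ten or more of these steps. Tried on this step: 8.8 kcal/mol expected, 9.2 kcal/mol found at B3LYP-D3(BJ)/def2-SVP: off by 0.4 kcal/mol, inside the allowance.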